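Note to self: start with the groups on the reacting atoms in `FC(F)(F)c1cccc([C:9]2=[CH:8][CH2:2][C:7](=[O:5])[CH2:1]2)c1>>[O+:5]#[C-:7].FC(F)(F)c1cccc([C:9]([CH:8]=[CH2:2])=[CH2:1])c1`. The carbonyl carbon C7 carries O5 and sits between two methylene carbons, C1 and C2. C9 carries an aryl ring with a trifluoromethyl group meta to the point of attachment, and C8, its partner in the ring double bond, carries one hydrogen.

As drawn, from left to right, this step is a cheletropic loss of carbon monoxide from a cyclic ketone to a diene.

The reactant `[O:5]=[C:7]1[CH2:2][CH:8]=[C:9](c2cccc(C(F)(F)F)c2)[CH2:1]1` has one five-membered carbocycle, running C9, C8, C2, C7, C1 and back to C9. It holds two unsaturated sites: the double bond C8-C9 and the carbonyl C7-O5. C7 has no hydrogen; its three neighbours are O5, C1 and C2. The two methylene carbons have different neighbours on their other side: C1 is bonded to C9, the carbon with the aryl ring, and C2 is bonded to C8, the carbon with the hydrogen. Six bonds appear on the list of changes, all among these five ring carbons and O5. No bond to hydrogen is on that list, and neither is any bond of the aryl ring or of the trifluoromethyl group.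

Two bonds break: C2-C7 and C1-C7. These are both of the ring bonds at C7, and the carbocycle is gone with them. C7-O5 rises to a triple bond, and C7 is left bonded to O5 alone. That fragment is carbon monoxide, `[C-:7]#[O+:5]`, drawn with a formal negative charge on C7 and a formal positive charge on O5. C8-C9 drops to a single bond, while C2-C8 and C9-C1 each rise to a double bond. The second product is the open-chain diene `[CH2:2]=[CH:8][C:9](=[CH2:1])c1cccc(C(F)(F)F)c1`, with C1 and C2 as its two methylene ends and the aryl ring on C9.

Counted from the reactant at its lowest located minimum; in this class one molecule passes through the saddle point; all at B3LYP-D3(BJ)/def2-SVP, geometries and harmonic frequencies too, as an ideal gas at 298.15 K and 1 atm. Added here are the changes in zero-point energy and thermal enthalpy and the entropy term, which is minus the temperature times the change in entropy. In electronic energy 54.6 kcal/mol, in free energy 51.9 kcal/mol: this reaction's correction comes to -2.7 kcal/mol. By itself the entropy term is -0.6 kcal/mol: on one molecule's way to the saddle point, translation and nearly all rotation stay as they were. In the 383 reactions counted for this class the median correction is -3.0 kcal/mol, four in five from -3.6 kcal/mol to -2.4 kcal/mol; here it lies inside that range. Taking 3.0 kcal/mol off the electronic barrier of each of these reactions gave the one in free energy to within 0.6 kcal/mol in at least four cases in five: the margin to keep. Here: 54.6 kcal/mol less 3.0 kcal/mol leaves 51.6 kcal/mol, against 51.9 kcal/mol computed: 0.3 kcal/mol apart, inside the margin.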